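`Clc1ccc([C:2]#[N+:3][S-:1])cc1.c1coc([CH:7]=[CH2:5])n1`

Two new bonds have to be made, C2-C7 and S1-C5, and no bond has to be broken outright. C7-C5 drops to a single bond, and C2-N3, drawn as a triple bond in the starting material, is drawn as a double bond in the product. The 4-chlorophenyl case has all of it in one line: `Clc1ccc([C:2]#[N+:3][S-:1])cc1.c1coc([CH:7]=[CH2:5])n1>>Clc1ccc([C:2]2=[N:3][S:1][CH2:5][C@@H:7]2c2ncco2)cc1`.

One partner carries the chain of C2, N3 and S1, with a plus charge drawn on N3 and a minus charge on S1, as in `[S-][N+]#Cc1ccc(Cl)cc1`. The other partner, `[CH2:5]=[CH:7]c1ncco1`, is the same in all four reactions: a carbon-carbon double bond between C5 and C7, with C5 as the bare methylene end and an oxazole ring on C7. The product is drawn with a new ring of five atoms: one sulfur, one nitrogen and three carbons.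

Only the group on C2 changes from member to member. It stands directly on one of the reacting atoms, and the four members fall into two pairs. In one pair C2 is bonded straight to a benzene ring. The 4-chlorophenyl member has its chlorine on the ring carbon opposite the one bonded to C2, and in `Fc1ccccc1[C:2]#[N+:3][S-:1]`, the 2-fluorophenyl member, the fluorine is on the ring carbon next to it. In the other pair C2 is bonded to the methylene carbon of an open chain. In `CCC[C:2]#[N+:3][S-:1]`, the propyl member, that chain is a plain run of three carbons. In `COC(=O)C[C:2]#[N+:3][S-:1]`, the (methoxycarbonyl)methyl member, one methylene carbon stands between C2 and the ester group.

A chemist planning these four reactions has a few plain questions. How high is the barrier with each group? Does the reaction energy change from member to member along with it? And what does the transition state look like in each case?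

For the numbers that come, barriers are counted from the separated molecules; unless something else is named they are given in electronic energy, in the gas phase, at ωB97M-V/def2-TZVP//B3LYP-D3(BJ)/def2-SVP. How high is the climb, then, with each group on C2? In rising order of the barrier in electronic energy above the separated molecules at ωB97M-V/def2-TZVP//B3LYP-D3(BJ)/def2-SVP in the gas phase: the (methoxycarbonyl)methyl member, 2.6 kcal/mol; the propyl member, 4.4 kcal/mol; the 2-fluorophenyl member, 5.9 kcal/mol, and the 4-chlorophenyl member, 6.3 kcal/mol, about the same. Across the four members the calculation has a range of 3.7 kcal/mol between the lowest and the highest value of the barrier in electronic energy above the separated molecules at ωB97M-V/def2-TZVP//B3LYP-D3(BJ)/def2-SVP in the gas phase in the series.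

Now the reaction energy. In the pair with a benzene ring on C2, the calculation arrives at a reaction energy for the 4-chlorophenyl member of -49.9 kcal/mol in electronic energy between the separate, relaxed molecules of the two sides at ωB97M-V/def2-TZVP//B3LYP-D3(BJ)/def2-SVP in the gas phase. The other member of that pair comes out with a reaction energy for the 2-fluorophenyl member of -49.0 kcal/mol in electronic energy between the separate, relaxed molecules of the two sides at ωB97M-V/def2-TZVP//B3LYP-D3(BJ)/def2-SVP in the gas phase. Turning to the open chains, the one with the ester group stands at a reaction energy for the (methoxycarbonyl)methyl member of -53.1 kcal/mol in electronic energy between the separate, relaxed molecules of the two sides at ωB97M-V/def2-TZVP//B3LYP-D3(BJ)/def2-SVP in the gas phase. That leaves a reaction energy for the propyl member of -48.2 kcal/mol in electronic energy between the separate, relaxed molecules of the two sides at ωB97M-V/def2-TZVP//B3LYP-D3(BJ)/def2-SVP in the gas phase.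

Next comes the transition state itself, and the new bonds in it. By bond order is meant the Wiberg bond order in the IAO basis, at B3LYP-D3(BJ)/def2-SVP. Where on the path does it stand? The transition state is early in all four members.

How far have the two new bonds come in each member? On average the two forming bonds stand at 33% of their change in bond order at the transition state of the 4-chlorophenyl member, and on average the two forming bonds stand at 32% of their change in bond order at the transition state of the 2-fluorophenyl member. For the open chains, on average the two forming bonds stand at 32% of their change in bond order at the transition state of the (methoxycarbonyl)methyl member, and on average the two forming bonds stand at 31% of their change in bond order at the transition state of the propyl member. Taking the two bonds apart in the 4-chlorophenyl member, C2-C7 has made 29% of its change in bond order at the transition state of the 4-chlorophenyl member, and S1-C5 has made 37% of its change in bond order. In the (methoxycarbonyl)methyl member, C2-C7 has made 28% of its change in bond order at the transition state of the (methoxycarbonyl)methyl member, and S1-C5 has made 36% of its change in bond order.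

How evenly do the two bonds change? The pair with a benzene ring shows a synchronicity of 0.88 at the transition state of the 4-chlorophenyl member and a synchronicity of 0.86 at the transition state of the 2-fluorophenyl member. The open chains show a synchronicity of 0.88 at the transition state of the (methoxycarbonyl)methyl member and a synchronicity of 0.88 at the transition state of the propyl member.

One more distance is worth reading, the gap between the sulfur and the methylene carbon of the other partner. The optimised structures of the benzene pair have S1-C5 at 2.54 Å at the transition state of the 4-chlorophenyl member and S1-C5 at 2.54 Å at the transition state of the 2-fluorophenyl member. The chain pair comes to S1-C5 at 2.57 Å at the transition state of the (methoxycarbonyl)methyl member and S1-C5 at 2.55 Å at the transition state of the propyl member.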